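The groups on the reacting atoms can be read off the drawn reaction, `O[C@:1]1([CH3:9])C[C@H:7]1[OH:8]>>O[C:1](C[CH:7]=[O:8])=[CH2:9].[H][H]`. The reactant `O[C@:1]1([CH3:9])C[C@H:7]1[OH:8]` is a three-membered carbocycle with oxygen on two neighbouring ring carbons: C1 bears a hydroxyl group and the methyl group of C9, while C7 bears the hydroxyl group O8-H8 and one hydrogen. The third ring member is an unlabelled methylene carbon bonded to both C1 and C7. What changes in this step is this: a hydrogen-hydrogen bond forms, a carbon-carbon bond breaks, a carbon-hydrogen bond breaks, a hydrogen-oxygen bond breaks, a carbon-carbon single bond becomes a double bond and a carbon-oxygen single bond becomes a double bond; the class of this step holds steps that start from one molecule, taken from two public data sets and computed anew, that share one pattern of such changes with it. In the steps of one class the same bonds change and the same ones share an atom; the members have at most 8 non-hydrogen atoms. The methyl group on C1 supplies H9, and the hydroxyl group on C7 supplies H8. The C9-H9 bond and the O8-H8 bond break, and the new H9-H8 bond gives dihydrogen, `[H][H]`. The C1-C7 bond, shared by the two oxygen-bearing carbons, breaks and opens the carbocycle. C9-C1 rises to a double bond, and C7-O8 rises to a double bond. At the saddle point the reacting atoms C1, C7, O8, H8, H9 and C9 form a ring of six atoms. The new molecule, `[CH2:9]=[C:1](O)C[CH:7]=[O:8]`, is an open chain: C1 is an enol carbon with a methylene end at C9, and C7 is an aldehyde carbon, linked to C1 through the former ring methylene. Gas phase, electronic energies, barriers from the minimum at the reactant end of the path; the geometries come from B3LYP-D3(BJ)/def2-SVP. This step's barrier is 66.5 kcal/mol at M06-2X/def2-TZVP and 66.1 kcal/mol at ωB97M-V/def2-TZVP: it moves by -0.4 kcal/mol. For that change the class's median is +0.2 kcal/mol over 42 steps computed alike; eight of ten lie between -1.0 kcal/mol and +0.6 kcal/mol; this step lies inside that span. In the median the class hardly moves, by +0.2 kcal/mol: what matters is the allowance; for a next step of this class computed alike, add the class's median to its barrier at M06-2X/def2-TZVP and allow 1.2 kcal/mol either way for the barrier at ωB97M-V/def2-TZVP: of the steps counted, eight of ten or more bear that out. With nothing added this step's barriers at M06-2X/def2-TZVP and at ωB97M-V/def2-TZVP lie 0.4 kcal/mol apart; the class's median added gives a sum of 66.7 kcal/mol, 0.6 kcal/mol away: within the allowance; on this step the median added makes the miss larger, not smaller. This step belongs to the 42 steps counted.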